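`[Rh+2:6]<-1<-2<-3<-4([O:5]C(=[O:4])C(C)(C)C)(<-[n:3]5n(c6-c(nc5-c5[cH:1]cco5)c(=O)n(C)c(=O)n6)CC)<-[cH-]5[cH]4[cH]1[cH]3[cH]52`

Start with what sits still: on both sides of this step Rh6 keeps its side-on carbon ring and its hold on N3 of the fused heterocycle, while the furan, the ethyl group on the nitrogen beside N3 and the tert-butyl group all stay intact. Here is the step: `[Rh+2:6]<-1<-2<-3<-4([O:5]C(=[O:4])C(C)(C)C)(<-[n:3]5n(c6-c(nc5-c5[cH:1]cco5)c(=O)n(C)c(=O)n6)CC)<-[cH-]5[cH]4[cH]1[cH]3[cH]52>>[Rh+2:6]<-1<-2<-3<-4<-5([c:1]6ccoc6-c6nc7c(n(c(=O)nc-7n(CC)[n:3]56)C)=O)(<-[cH-]5[cH]4[cH]3[cH]1[cH]52)<-[O:5]=C([OH:4])C(C)(C)C`

The step is a carbon-hydrogen cleavage at rhodium in which a bound carboxylate takes the hydrogen. An arrow shows a ligand atom that lends electrons to the metal, and arrows from neighbouring carbons stand together for one side-on hold. OrbMol v2 (a neural network potential) provided the energies and coordinates. In the starting complex Rh6 holds cyclopentadienyl and pivalate, with N3 on the metal as well. The carboxylate reaches Rh6 through O5, and O4 is its other oxygen. C1 is the furan carbon next to the one carrying the heterocycle, and H1 sits on it. As drawn, Rh6-C1 and H1-O4 form, and C1-H1 breaks. Afterwards Rh6, C1, that neighbouring furan carbon, the heterocycle carbon and N3 make up a metallacycle, and pivalic acid stays on through O5.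

The drawing leaves a few things open. Is C1 anywhere near the metal before the step begins? At the start C1 touches Rh6, though the drawing shows no bond. Which form of the carboxylate counts as the start? The start is the form with one carboxylate arm free, and the cost of reaching it from the chelate is not counted. What charge does the whole complex carry? The system is a singly charged cation, computed without a counterion.

Now the shape, and first, how does the metal come in on the carbon? Rh6-C1 runs from 2.47 Å in the reactant form to 2.17 Å at the saddle point and to 2.01 Å in the product form. How far has H1 travelled at the top? In the reactant form C1-H1 is 1.08 Å, at the transition state 1.28 Å. At the saddle point H1-O4 is 1.35 Å, in the product form 0.98 Å. The angle C1-H1-O4 is 172° in the transition state. Do the other holds on the metal move along with it? Rh6-O5 moves from 2.02 Å in the reactant form to 2.05 Å in the transition state and to 2.12 Å in the product form. At the saddle point Rh6-N3 is 2.17 Å; it is 2.15 Å in the reactant form and 2.20 Å in the product form. And how do the angles at the metal look? At the transition state the angle O5-Rh6-C1 comes to 97°. The angle N3-Rh6-C1 moves from 79° at the transition state to 78° in the product form.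

Last, how high is the climb, and where does the step end up? OrbMol v2 imitates ωB97M-V/def2-TZVPD, and a small network trained at that level on similar steps corrected the electronic energies. Zero-point energy is not part of the electronic energies, and a hydrogen moves in this step. Energies are gas-phase electronic energy, measured from the starting minimum. Moving H1 across costs an 8.6 kcal/mol barrier. One starting conformer lies behind the barrier. The step ends 9.2 kcal/mol below its start, and the metallacycle then faces an activation barrier of 17.8 kcal/mol for the way back.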